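Let us start with what is drawn. In `[H]/N=[C:4](/C)[NH:1][CH:9]=[O:5]` the amidine carbon C4 carries an imine nitrogen, a methyl group and N1, and N1 in turn bears the formyl group with C9 and O5. The amino member, `[H]/N=[C:4](/N)[NH:1][CH:9]=[O:5]`, has the same skeleton with an amino group in place of the methyl group. The varied group sits directly on C4, an atom that takes part in both of the bonds that are made and unmade. C4-O5 forms and N1-C4 breaks, and the reacting atoms N1, C4, O5 and C9 make a ring of four atoms at the transition state. The whole step for the methyl member is `[H]/N=[C:4](/C)[NH:1][CH:9]=[O:5]>>[H]/N=[C:4](/C)[O:5]/[CH:9]=[N:1]/[H]`.

What would one anticipate from the structures alone? The forecaster pictured C4 at the top of the path as bound partly to two electronegative atoms at once. It reasoned that C4 would then carry much positive charge. The forecaster argued that the lone pair of an amino group on C4 would feed that carbon and spread the charge over three nitrogens, while a methyl group would give only weak help. The forecaster expected the amino member to have the lower barrier, and it expected a gap between the two barriers that it put into a figure.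

For our energies, the level is ωB97M-V/def2-TZVP//B3LYP-D3(BJ)/def2-SVP in the gas phase and the energies are given in electronic energy, unless something else is named; a barrier is counted from the minimum at the reactant end of the path. On the order of the two barriers, the blind forecast that the amino member would have the lower barrier does not hold: the barrier in electronic energy above the minimum at the reactant end of the path at ωB97M-V/def2-TZVP//B3LYP-D3(BJ)/def2-SVP in the gas phase for the amino member, 55.5 kcal/mol, is higher than that for the methyl member, 49.0 kcal/mol. The blind forecast of 5.0 kcal/mol for the gap by which the amino member would lie below the other, both barriers taken in electronic energy above the minimum at the reactant end of the path at ωB97M-V/def2-TZVP//B3LYP-D3(BJ)/def2-SVP in the gas phase, came out 11.5 kcal/mol too large. Put as one difference, the barrier in electronic energy above the minimum at the reactant end of the path at ωB97M-V/def2-TZVP//B3LYP-D3(BJ)/def2-SVP in the gas phase of the amino member lies 6.5 kcal/mol above that of the methyl member.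

Now we look at each transition state in turn, and for that the charges are IAO charges and the bond orders are of Wiberg's kind, in the IAO basis, at B3LYP-D3(BJ)/def2-SVP. We ask about the two bonds at C4 in the methyl member: at the transition state of the methyl member, C4-O5 is less advanced than N1-C4. The amino member gets the same question, and at the transition state of the amino member, C4-O5 is less advanced than N1-C4. How far along are the two bonds on average? We find that the mean share of their change in bond order that the two forming and breaking bonds have made at the transition state of the methyl member, 52%, and that at the transition state of the amino member, 52%, are about the same, and the transition state is central in both members. How evenly the bonds change is the next thing to write down: the synchronicity at the transition state of the amino member, 0.67, is smaller than that at the transition state of the methyl member, 0.77.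

Then the charges, beginning at the carbon that bears the varied group: the charge on C4 at the transition state of the amino member, 0.42 e, is more positive than that at the transition state of the methyl member, 0.36 e. On the nitrogen that departs, the charge on N1 at the transition state of the methyl member, -0.48 e, is more positive than that at the transition state of the amino member, -0.51 e. On the oxygen that arrives, the charge on O5 at the transition state of the amino member, -0.48 e, is more negative than that at the transition state of the methyl member, -0.45 e.

The remaining entry on our board is where the step ends: the reaction energy in electronic energy between the minima at the two ends of the path at ωB97M-V/def2-TZVP//B3LYP-D3(BJ)/def2-SVP in the gas phase for the methyl member, 16.1 kcal/mol, is lower than that for the amino member, 17.4 kcal/mol.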